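How close can somebody come to this reaction from the structures alone, and in which direction is each estimate off?

Let us take it slowly, beginning with what the forecaster had in hand. It could see the structures, the bonds that change, the level of theory, the medium and what was being asked. It could see no number from the calculation.

Here is the step, with the reacting atoms numbered: `C[C:5](=[CH2:9])[C:7](F)=[CH2:3].C/[N:6]=[CH:2]/c1ccoc1>>C[C:5]1=[C:7](F)[CH2:3][N:6](C)[C@@H:2](c2ccoc2)[CH2:9]1`. As drawn, from left to right, this step is a hetero-Diels-Alder reaction of a diene with a heterodienophile. Partner A is `[CH2:9]=[C:5](C)[C:7](=[CH2:3])F`, which bears C3, C5, C7 and C9, and partner B is `C/[N:6]=[CH:2]/c1ccoc1`, which bears C2 and N6.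

Now read the drawing with me. Partner A carries a methyl group on C5 and a fluorine on C7. Partner B carries a methyl group on N6 and a furan ring on C2. Two bonds form, C9-C2 and C3-N6. C9-C5, C7-C3 and C2-N6 each drop to a single bond, and C5-C7 rises to a double bond. The product ring holds six atoms, and going around it you meet C5, C7, C3, N6, C2 and C9.

From this drawing the forecaster built its estimates. The forecaster judged partner B to be a neutral and reluctant reaction partner, because no catalyst or acid was present. The forecaster thought that the methyl group and the fluorine would help only a little. It concluded that the barrier should be that of a thermal reaction between weakly activated partners.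

Then came the lengths. The forecaster reasoned that C3 would be the poorer end of the diene and C9 the richer one. It expected C9 to pair with the electrophilic carbon C2, so C9-C2 should form ahead of C3-N6. The forecaster reasoned as well that a carbon-nitrogen bond would be shorter than a carbon-carbon bond at the same degree of formation. It expected the two distances to end up close, with C3-N6 the longer one. The forecaster expected the transition state to lie midway along the path.

Now to the calculation, one item at a time. The setting, unless another is named: electronic energy, ωB97M-V/def2-TZVP//B3LYP-D3(BJ)/def2-SVP, the gas phase, with a barrier measured from the separated molecules. The path runs in one stage, through an endo transition state with a single imaginary frequency of 546i cm-1.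

Begin with the two separate molecules and their frontier orbitals. Partner A has the HOMO of partner A at -6.6 eV at B3LYP-D3(BJ)/def2-SVP and the LUMO of partner A at -1.0 eV at B3LYP-D3(BJ)/def2-SVP. Partner B has the HOMO of partner B at -6.3 eV at B3LYP-D3(BJ)/def2-SVP and the LUMO of partner B at -1.0 eV at B3LYP-D3(BJ)/def2-SVP. Pairing the orbitals across the two molecules yields a gap of 5.6 eV from the HOMO of partner A to the LUMO of partner B at B3LYP-D3(BJ)/def2-SVP and a gap of 5.4 eV from the HOMO of partner B to the LUMO of partner A at B3LYP-D3(BJ)/def2-SVP.

What does it cost to bring the partners into their transition-state shapes? The climb can be split into its parts. The 26.8 kcal/mol of electronic energy to distort partner A, the 8.9 kcal/mol of electronic energy to distort partner B and the electronic interaction energy of -15.0 kcal/mol between them add up to the barrier of 20.7 kcal/mol in electronic energy above the separated molecules at B3LYP-D3(BJ)/def2-SVP in the gas phase. Reading the two distortion terms side by side, the electronic distortion energy of partner B at B3LYP-D3(BJ)/def2-SVP in the gas phase, 8.9 kcal/mol, is smaller than that of partner A, 26.8 kcal/mol.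

For the climb itself, the calculation arrives at a barrier that comes to 27.8 kcal/mol in electronic energy above the separated molecules at ωB97M-V/def2-TZVP//B3LYP-D3(BJ)/def2-SVP in the gas phase. The blind forecast of 25.0 kcal/mol for the barrier in electronic energy above the separated molecules at ωB97M-V/def2-TZVP//B3LYP-D3(BJ)/def2-SVP in the gas phase turned out 2.8 kcal/mol too low. Past the saddle point comes a -31.9 kcal/mol reaction energy in electronic energy between the separate, relaxed molecules of the two sides at ωB97M-V/def2-TZVP//B3LYP-D3(BJ)/def2-SVP in the gas phase.

Next, the two new bonds. The product ring has a C9-C2 distance of 1.55 Å at the product end of the path and a C3-N6 distance of 1.45 Å. Back at the saddle point, the optimised structure has a C9-C2 distance of 2.37 Å at the transition state. The forecast of 2.20 Å for C9-C2 turned out 0.17 Å too short. The other new bond shows a C3-N6 distance of 1.90 Å. The forecast of 2.35 Å for C3-N6 turned out 0.45 Å too long.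

That leaves the look of the transition state, and for it we need bond orders. The bond orders are of Wiberg's kind, in the IAO basis and the charges are IAO charges, at B3LYP-D3(BJ)/def2-SVP. The saddle point has C9-C2 with a bond order of 0.30 at the transition state and C3-N6 with a bond order of 0.53. Inside partner A it has C5-C7 with a bond order of 1.35, C9-C5 with a bond order of 1.46 and C7-C3 with a bond order of 1.34. Inside partner B it has C2-N6 with a bond order of 1.44.

How far have the two forming bonds come? C9-C2 has covered 31% of the way to its product bond order, and C3-N6 has covered 53% of the way to its product bond order. At the transition state, C3-N6 is further along than C9-C2. The blind forecast that C9-C2 would form ahead of C3-N6 does not hold. In the motion across the saddle, C9-C2 makes up 28% of the stretching of the two forming bonds in the imaginary mode, and C3-N6 makes up 72% of the stretching of the two forming bonds in the imaginary mode. On average the two forming bonds stand at 42% of their change in bond order at the transition state. The blind forecast that the transition state would be central holds: the saddle point is central.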